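`CC(=O)[CH:1]=[N+:3]=[N-:8].C[C:7]#[C:9]Br`

Look at the ring of atoms in which the bonds change: C1, N3 and N8 of `CC(=O)[CH:1]=[N+:3]=[N-:8]`, and C7 and C9 of `C[C:7]#[C:9]Br`. At the saddle point these reacting atoms form a ring of five atoms, with the acetyl carbonyl group s-cis to the C1-N3 bond. What has to happen for that ring to close? Read it off the drawn structures. C1-C9 forms, and N8-C7 forms. C1-N3 drops to a single bond. C9-C7, drawn triple in the alkyne, is drawn double in the product `CC(=O)[C@@H:1]1[N:3]=[N:8][C:7](C)=[C:9]1Br`. You can also see where the groups end up: the acetyl group stays on C1, the methyl group on C7, the bromine on C9.

Now you need an energy, and an energy always comes with a convention. Write this one down: energies are given in electronic energy at B3LYP-D3(BJ)/def2-SVP in the gas phase, unless something else is named, and a barrier is counted from the separated molecules. The saddle point and the minima on both sides were optimised there, and every other level is a single point on those geometries.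

How high is the barrier at the geometry's own level? The calculation finds a barrier in electronic energy above the separated molecules at B3LYP-D3(BJ)/def2-SVP in the gas phase that comes to 16.8 kcal/mol. And what does the ring closure give back? The two sides are separated by a -49.9 kcal/mol reaction energy in electronic energy between the separate, relaxed molecules of the two sides at B3LYP-D3(BJ)/def2-SVP in the gas phase.

What number do you read at the other levels? Take them name by name. The next entry is a barrier in electronic energy above the separated molecules at B3LYP/6-31G(d)//B3LYP-D3(BJ)/def2-SVP in the gas phase that comes to 23.2 kcal/mol. As for the shift, set against B3LYP-D3(BJ)/def2-SVP, B3LYP/6-31G(d)//B3LYP-D3(BJ)/def2-SVP raises the barrier, counted from the separated molecules, by 6.4 kcal/mol, both in electronic energy in the gas phase.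

Then change the name in front and keep the basis set. You now have a barrier in electronic energy above the separated molecules at M06-2X/6-31G(d)//B3LYP-D3(BJ)/def2-SVP in the gas phase that comes to 19.4 kcal/mol. Here set against B3LYP-D3(BJ)/def2-SVP, M06-2X/6-31G(d)//B3LYP-D3(BJ)/def2-SVP raises the barrier, counted from the separated molecules, by 2.6 kcal/mol, both in electronic energy in the gas phase.

Which number appears with the other basis set of this pair? On the same geometries you get a barrier in electronic energy above the separated molecules at M06-2X/def2-TZVP//B3LYP-D3(BJ)/def2-SVP in the gas phase that comes to 22.8 kcal/mol. For this one, set against B3LYP-D3(BJ)/def2-SVP, M06-2X/def2-TZVP//B3LYP-D3(BJ)/def2-SVP raises the barrier, counted from the separated molecules, by 6.0 kcal/mol, both in electronic energy in the gas phase.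

Two levels remain, and for these you can note the shifts alone. For one of them, set against B3LYP-D3(BJ)/def2-SVP, ωB97M-V/def2-TZVP//B3LYP-D3(BJ)/def2-SVP raises the barrier, counted from the separated molecules, by 3.5 kcal/mol, both in electronic energy in the gas phase. For the other, set against B3LYP-D3(BJ)/def2-SVP, ωB97X-D/def2-TZVP//B3LYP-D3(BJ)/def2-SVP raises the barrier, counted from the separated molecules, by 6.6 kcal/mol, both in electronic energy in the gas phase.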